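`C=[C:9]([OH:6])[CH:1](N)[C:7](C)=O`

On the left, a hydroxyl group and a terminal methylene sit on C9, an amino group and one hydrogen sit on C1, and C7 is a ketone carbon with a methyl group on it: `C=[C:9]([OH:6])[CH:1](N)[C:7](C)=O>>C=[C:9]=[CH:1]N.C[C:7](=O)[OH:6]`.

This step is classed by the bonds that change in it: a carbon-oxygen bond forms, a carbon-carbon bond breaks, a carbon-oxygen bond breaks and a carbon-carbon single bond becomes a double bond; the other members are steps that start from one molecule, taken from two public data sets and computed anew, that share this pattern. For the class it counts which bonds change and which of them share an atom, nothing else in the molecule; no member has more than 10 non-hydrogen atoms.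

The starting molecule is an enol and a ketone in one open chain, with C1 as the carbon between the enol carbon C9 and the carbonyl carbon C7. The hydroxyl oxygen O6 is the atom that changes partner. C9-O6 breaks, and C7-O6 forms as a new bond from that oxygen to the carbonyl carbon. C1-C7 breaks as well, and with it the one chain becomes two separate molecules. C1-C9 rises to a double bond. At the saddle point the reacting atoms C1, C7, O6 and C9 form a ring of four atoms. What is new on the right is an allene, `C=[C:9]=[CH:1]N`, whose C9 now has double bonds to both neighbouring carbons and whose C1 bears the amino group, and acetic acid, `C[C:7](=O)[OH:6]`, whose C7 now bears O6 as its hydroxyl group next to the methyl group and the carbonyl oxygen.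

Both barriers are electronic energies in the gas phase, counted from the minimum at the reactant end of the path, on geometries from B3LYP-D3(BJ)/def2-SVP. Between M06-2X/def2-TZVP and ωB97M-V/def2-TZVP this step's barrier moves by -1.4 kcal/mol: from 77.6 kcal/mol to 76.2 kcal/mol. Over 343 steps of the class, computed alike, that change has a median of -2.2 kcal/mol; its middle eight tenths run from -3.1 kcal/mol to -0.5 kcal/mol: this step lies inside that span. What to allow for on a next step of this class computed alike: 1.7 kcal/mol around the barrier at M06-2X/def2-TZVP with the class's median added, as in eight of ten or more of these steps. If nothing is added, this step's barrier at M06-2X/def2-TZVP is 1.4 kcal/mol off the one at ωB97M-V/def2-TZVP; with the median added the sum reads 75.4 kcal/mol and misses by 0.8 kcal/mol: within the allowance. The 343 steps counted include this step.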